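I start from the drawing: `CC/[CH:2]=[CH:8]/[CH2:5][Si:6](F)(F)F>>CC[C@H:2]([CH:8]=[CH2:5])[Si:6](F)(F)F`. C5 is a methylene carbon and carries Si6. Si6 carries three fluorines. C5 is joined to C8. C8 is double-bonded to C2, and C2 carries an ethyl group. On the right, Si6 sits on C2 beside that ethyl group, and C8 and C5 make a terminal vinyl group.

What must change? Si6-C2 forms. Si6-C5 breaks. C8-C2 drops to a single bond. C5-C8 rises to a double bond. I commit to that reading.

The step drawn here, read from left to right, is a 1,3-silyl shift of an allylsilane.

Now I fix the structures. The saddle point and the minima on both sides were optimised at B3LYP-D3(BJ)/def2-SVP in the gas phase. Every other level is a single point on those geometries. Two questions stay open. How high is the barrier at each level? How many kilocalories separate each level from the geometry's own?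

Unless something else is named, an energy here is an electronic energy at B3LYP-D3(BJ)/def2-SVP in the gas phase and a barrier is counted from the reactant at its lowest located minimum. At the geometry's own level, the calculation finds a 46.4 kcal/mol barrier at B3LYP-D3(BJ)/def2-SVP in the gas phase, in electronic energy, above the reactant at its lowest located minimum. I go on to the other levels, one name at a time. The second entry is a 45.7 kcal/mol barrier at M06-2X/6-311+G(d,p)//B3LYP-D3(BJ)/def2-SVP in the gas phase, in electronic energy, above the reactant at its lowest located minimum. My third entry is a 47.1 kcal/mol barrier at ωB97M-V/def2-TZVP//B3LYP-D3(BJ)/def2-SVP in the gas phase, in electronic energy, above the reactant at its lowest located minimum. I write down a 45.9 kcal/mol barrier at ωB97X-D/def2-SVP//B3LYP-D3(BJ)/def2-SVP in the gas phase, in electronic energy, above the reactant at its lowest located minimum as the fourth.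

What about the product side? I keep the same order of levels. The step has a 2.7 kcal/mol reaction energy at B3LYP-D3(BJ)/def2-SVP in the gas phase, in electronic energy, between the reactant and the product, each at its lowest located minimum. Then comes a 2.6 kcal/mol reaction energy at M06-2X/6-311+G(d,p)//B3LYP-D3(BJ)/def2-SVP in the gas phase, in electronic energy, between the reactant and the product, each at its lowest located minimum. Next I note a 3.1 kcal/mol reaction energy at ωB97M-V/def2-TZVP//B3LYP-D3(BJ)/def2-SVP in the gas phase, in electronic energy, between the reactant and the product, each at its lowest located minimum. I close this list with a 2.8 kcal/mol reaction energy at ωB97X-D/def2-SVP//B3LYP-D3(BJ)/def2-SVP in the gas phase, in electronic energy, between the reactant and the product, each at its lowest located minimum.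

Back to the barriers. How large is each shift against the geometry's own level? I take the levels in the same order again.

Set against B3LYP-D3(BJ)/def2-SVP, M06-2X/6-311+G(d,p)//B3LYP-D3(BJ)/def2-SVP moves the barrier, counted from the reactant at its lowest located minimum, by 0.7 kcal/mol: the two values count as about the same; both barriers are in electronic energy in the gas phase.

On to the next level.

Set against B3LYP-D3(BJ)/def2-SVP, ωB97M-V/def2-TZVP//B3LYP-D3(BJ)/def2-SVP moves the barrier, counted from the reactant at its lowest located minimum, by 0.7 kcal/mol: the two values count as about the same; both barriers are in electronic energy in the gas phase.

One level remains.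

Set against B3LYP-D3(BJ)/def2-SVP, ωB97X-D/def2-SVP//B3LYP-D3(BJ)/def2-SVP moves the barrier, counted from the reactant at its lowest located minimum, by 0.5 kcal/mol: the two values count as about the same; both barriers are in electronic energy in the gas phase.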